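`O=[C:6]1[CH:5]=[CH:4][C@@:2]1(F)c1ccco1`

Question: with C6-C2 as the bond to break in `O=[C:6]1[CH:5]=[CH:4][C@@:2]1(F)c1ccco1>>O=[C:6]=[CH:5]/[CH:4]=[C:2](/F)c1ccco1`, what are the molecules on each side, and what margin belongs on a further step of the class?

The step drawn here, read from left to right, is an electrocyclic ring opening of a cyclobutenone to a vinylketene.

C6-C2 breaks, and no pair of atoms that stands apart in the reactant is joined in the product. C6-C5 rises to a double bond, C4-C2 rises to a double bond, and C5-C4 drops to a single bond. The reactant is a four-membered cyclic ketone with one double bond in the ring. Its ring atoms run C6, C5, C4, C2: C6 is the carbonyl carbon, and C5 and C4 each carry one hydrogen. C2 is the stereocentre of the reactant: besides its two ring neighbours it bears fluorine and a furan ring, joined through the carbon beside the furan oxygen. The product is an open chain attached to that furan ring. C6, at the end of the chain, is a ketene carbon bound to the oxygen and to C5 alone. C2, at the other end, is an alkene carbon, and the drawing sets its fluorine trans to C5 across C4-C2, which places the furan ring cis to C5.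

The comparison is of electronic energies in the gas phase; each reaction energy is taken between the minima at the two ends of the path; the geometries come from B3LYP-D3(BJ)/def2-SVP and stay the same at both levels. This step's reaction energy is -12.9 kcal/mol at B3LYP-D3(BJ)/def2-SVP and -12.7 kcal/mol at B3LYP-D3(BJ)/def2-TZVP: a shift of +0.2 kcal/mol. Over 127 counted steps of this class, the same change of level shifts the reaction energy by -1.7 kcal/mol in the median, by -2.2 kcal/mol to -1.0 kcal/mol in eight of ten; among those counted, this step lies over that span. On a further step of the class, take 1.7 kcal/mol off the value at B3LYP-D3(BJ)/def2-SVP, and the result estimates that step's reaction energy at B3LYP-D3(BJ)/def2-TZVP, give or take 0.7 kcal/mol, as far as that span reaches from the median; it is the shift's spread that the margin measures: how near either level comes to the true value is another matter. On this step: -12.9 kcal/mol less 1.7 kcal/mol gives -14.6 kcal/mol; the value computed at B3LYP-D3(BJ)/def2-TZVP is -12.7 kcal/mol, 1.9 kcal/mol away, outside the margin. On the same geometries the more reliable ωB97M-V/def2-TZVP gives this step a reaction energy of -5.6 kcal/mol.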